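As drawn, the diazo compound `C=C[C:6](C(=O)OC)=[N+:1]=[N-:4]` carries a vinyl group and a methyl ester group on C6, the carbon that is doubly bonded to N1, with N4 at the open end of the diazo unit. The alkyne `C[C:5]#[C:3]Br` has a methyl group on C5 and bromine on C3. In the product `C=C[C@@:6]1(C(=O)OC)[N:1]=[N:4][C:3](Br)=[C:5]1C` C6 is a ring carbon with four carbon or nitrogen neighbours. C6-C5 forms and N4-C3 forms in the same step. The reacting atoms make a ring of five atoms at the transition state, and the arrangement treated is the one with the ester carbonyl group s-trans to the reacting C6-N1 double bond.

The forecaster reasoned that the ester group stabilises the dipole and that this should make the climb harder than for a plain diazoalkane. It thought that the vinyl group would stabilise the reactant through conjugation, while it should give no comparable help at the saddle point. The forecaster judged the bromine to make the alkyne a willing partner, and it expected the methyl group to get in the way where the quaternary carbon arises. For the energy of reaction, the forecaster argued that the trade of two pi bonds for two sigma bonds should release much energy. It reasoned that the lost conjugation of the diazo unit would take part of this back.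

A convention is needed before any energy is quoted: unless something else is named, an energy here is an electronic energy at ωB97M-V/def2-TZVP on geometries from B3LYP-D3(BJ)/def2-SVP in the gas phase, and a barrier is counted from the separated molecules. The optimised saddle point corresponds to a barrier of 20.8 kcal/mol in electronic energy above the separated molecules at ωB97M-V/def2-TZVP//B3LYP-D3(BJ)/def2-SVP in the gas phase. On the height of the climb, the blind forecast of 24.0 kcal/mol for the barrier in electronic energy above the separated molecules at ωB97M-V/def2-TZVP//B3LYP-D3(BJ)/def2-SVP in the gas phase was 3.2 kcal/mol too high. The blind forecast of -31.0 kcal/mol for the reaction energy in electronic energy between the separate, relaxed molecules of the two sides at ωB97M-V/def2-TZVP//B3LYP-D3(BJ)/def2-SVP in the gas phase was 16.3 kcal/mol too high.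

The same geometries were then evaluated with other methods, and the barrier in electronic energy above the separated molecules in the gas phase, always with the saddle point and the minima on both sides as optimised at B3LYP-D3(BJ)/def2-SVP, comes to 16.1 kcal/mol at B3LYP-D3(BJ)/def2-SVP, 19.0 kcal/mol at B3LYP-D3(BJ)/def2-TZVP, 23.9 kcal/mol at ωB97X-D/def2-TZVP and 20.8 kcal/mol at ωB97M-V/def2-TZVP. For the change of basis alone, set against B3LYP-D3(BJ)/def2-SVP, B3LYP-D3(BJ)/def2-TZVP//B3LYP-D3(BJ)/def2-SVP raises the barrier, counted from the separated molecules, by 2.9 kcal/mol, both in electronic energy in the gas phase. With the range-separated functional, set against B3LYP-D3(BJ)/def2-SVP, ωB97X-D/def2-TZVP//B3LYP-D3(BJ)/def2-SVP raises the barrier, counted from the separated molecules, by 7.8 kcal/mol, both in electronic energy in the gas phase.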